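Notes to self on this ring closure, starting from the drawing. The reactant is `NC(=O)NC(O)=C(N)N`, with labels `N[C:9](N[C:7](O)=[C:6](N)[NH2:8])=[O:4]`. C9 is the carbonyl carbon: it carries O4, a free amino group, and the nitrogen that links it to C7. C7 carries a hydroxyl group and is double-bonded to C6. C6 carries two amino groups, and one of them is N8, which bears H8. The product is `[H]/[N:8]=[C:6](\N)[C:7]1(O)N[C:9]1(N)[OH:4]`.

Reading the changes off the two drawings: C7-C9 forms, and with the linking nitrogen already joined to both carbons a three-membered ring closes. O4-H8 forms and N8-H8 breaks, so H8 moves from nitrogen to oxygen. C7-C6 drops to a single bond, C6-N8 rises to a double bond, and C9-O4 drops to a single bond. The reacting atoms H8, N8, C6, C7, C9 and O4 make a ring of six at the transition state.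

What would one expect from the structures alone? The forecaster reasoned that the amino nitrogens on C6 push electron density onto C7, and that C9 should be a poor partner for attack because two nitrogens sit on it. The forecaster expected the small ring and the loss of conjugation to make the step cost energy overall, so the transition state should look like the product. The forecaster thought that ring closure, lost conjugation and the proton shuttle would all be paid for at once, so the barrier should be large. For the proton, the forecaster argued that H8 would have to leave N8 before it could engage O4, and that O4 would accept it only once carbon-carbon bonding had sent charge onto oxygen. The forecaster concluded that carbon-carbon bonding and proton transfer would show up as separate phases of one path.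

Two conventions for what comes now: what follows is electronic energy at B3LYP-D3(BJ)/def2-SVP in the gas phase wherever nothing else is named, with each barrier counted from the minimum at the reactant end of the path, and bond orders are Wiberg bond orders in the IAO basis.

Now along the path. Look at the carbon-carbon distance and at where H8 stands: at 26% of the stretch of the path in which the bonds change the electronic energy at B3LYP-D3(BJ)/def2-SVP in the gas phase is 27.1 kcal/mol above the minimum at the reactant end of the path, with C7-C9 at 1.97 Å (bond order 0.22), O4-H8 at 1.78 Å (0.08), N8-H8 at 1.02 Å (0.82).

Next thing to check is the same distances again, this time beside the top of the path. For the molecule there, the calculation says that at 74% of that stretch the energy is 36.3 kcal/mol, with C7-C9 at 1.61 Å (bond order 0.70), O4-H8 at 1.37 Å (0.30), N8-H8 at 1.17 Å (0.58).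

Where is the top itself? According to the calculation, the transition state lies at 73% of the stretch of the path in which the bonds change. On the position: the blind forecast that the transition state would be late does not hold: judged by how far the bond changes have come, the transition state is central.

Which bond goes when? As for ring closure against proton arrival, along the path C7-C9 changes before O4-H8. The same question for the bond that H8 leaves: along the path C7-C9 changes before N8-H8. On the two bonds to H8: the blind forecast that N8-H8 would change before O4-H8 along the path does not hold: along the path N8-H8 and O4-H8 change together. On the shape of the path: the forecast that the path would run in two stages does not hold: the path runs in one stage.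

How high is it? The calculation gives a barrier of 36.4 kcal/mol in electronic energy above the minimum at the reactant end of the path at B3LYP-D3(BJ)/def2-SVP in the gas phase. A single point on the same geometry gives a barrier of 36.9 kcal/mol in electronic energy above the minimum at the reactant end of the path at ωB97M-V/def2-TZVP//B3LYP-D3(BJ)/def2-SVP in the gas phase. On the height: the blind forecast of 50.0 kcal/mol for the barrier in electronic energy above the minimum at the reactant end of the path at B3LYP-D3(BJ)/def2-SVP in the gas phase came out 13.6 kcal/mol too high.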